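Look at what sits on the reacting atoms in `CC[N+:3](=[CH2:4])[O-:9].COC[N:2]=[CH2:6]>>CC[N:3]1[CH2:4][N:2](COC)[CH2:6][O:9]1`. On the left, N3 carries an ethyl group and the positive charge, and it is bonded to the negatively charged O9 and, by a double bond, to the methylene end C4. In the other partner, `[CH2:6]=[N:2]COC`, N2 carries the methoxymethyl group and a double bond to the methylene end C6.

As drawn, from left to right, this step is a 1,3-dipolar cycloaddition of a nitrone to an imine.

Which bonds must change? Two bonds form, C4-N2 and O9-C6. C4-N3 drops to a single bond, and so does N2-C6. The product, `CC[N:3]1[CH2:4][N:2](COC)[CH2:6][O:9]1`, is a ring of five atoms. The saddle point we are discussing is the endo one: the methoxymethyl group on N2 points to the side of N3.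

So what do you want to know? How high is the barrier? From which starting point do you count it? And what happens to the number when you change the level?

For this step, the level is ωB97M-V/def2-TZVP//B3LYP-D3(BJ)/def2-SVP in the gas phase, the energies are given in electronic energy and a barrier is counted from the separated molecules, unless something else is named. The calculation finds a barrier of 7.8 kcal/mol in electronic energy above the separated molecules at ωB97M-V/def2-TZVP//B3LYP-D3(BJ)/def2-SVP in the gas phase.

Is that the only way to count? Look at the other end of the approach: the two partners also form a complex, and you can start from there. The same saddle point then carries a barrier of 14.3 kcal/mol in electronic energy above the complex of the two partners at ωB97M-V/def2-TZVP//B3LYP-D3(BJ)/def2-SVP in the gas phase.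

Now go back to the level on which the geometries were optimised. How far apart do the two zeros lie there?

Counted from the complex of the two partners the barrier in electronic energy at B3LYP-D3(BJ)/def2-SVP in the gas phase is 8.8 kcal/mol higher than counted from the separated molecules. One caution: in a basis of this size each partner borrows the other's basis functions once the two are close, which lowers the complex and the transition state by a few kcal/mol against the separated molecules (basis-set superposition).

Next, keep the structures exactly as they are and change one thing, the level. What does each one give?

The barrier in electronic energy above the separated molecules in the gas phase, always with the saddle point and the minima on both sides as optimised at B3LYP-D3(BJ)/def2-SVP, comes to 3.8 kcal/mol at B3LYP-D3(BJ)/def2-SVP, 6.7 kcal/mol at M06-2X/6-311+G(d,p), 6.3 kcal/mol at PBE0-D3(BJ)/def2-TZVP, 8.2 kcal/mol at ωB97X-D/6-311+G(d,p) and 7.8 kcal/mol at ωB97M-V/def2-TZVP.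

How does each compare with the level of the geometry? Take the comparisons one at a time. Going from B3LYP-D3(BJ)/def2-SVP to M06-2X/6-311+G(d,p)//B3LYP-D3(BJ)/def2-SVP, in electronic energy in the gas phase, raises the barrier, counted from the separated molecules, by 2.9 kcal/mol. And the next one? Going from B3LYP-D3(BJ)/def2-SVP to PBE0-D3(BJ)/def2-TZVP//B3LYP-D3(BJ)/def2-SVP, in electronic energy in the gas phase, raises the barrier, counted from the separated molecules, by 2.5 kcal/mol. The third comparison completes the set. Going from B3LYP-D3(BJ)/def2-SVP to ωB97X-D/6-311+G(d,p)//B3LYP-D3(BJ)/def2-SVP, in electronic energy in the gas phase, raises the barrier, counted from the separated molecules, by 4.4 kcal/mol.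

Where does the step lead, once the ring has closed? You have two numbers for that.

The ring closes with a reaction energy of -15.3 kcal/mol in electronic energy between the minima at the two ends of the path at B3LYP-D3(BJ)/def2-SVP in the gas phase.

The step ends with a reaction energy of -20.5 kcal/mol in electronic energy between the minima at the two ends of the path at ωB97M-V/def2-TZVP//B3LYP-D3(BJ)/def2-SVP in the gas phase.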